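`CC[C:3]1=[CH:6][CH:1]=[CH:8]C1.C[CH:7]=[O:4]`

At the saddle point the reacting atoms C3, C6, C1, C8, O4 and C7 form a ring of six, in the exo arrangement. Four of them belong to the diene `CCC1=CC=CC1`, written with labels as `CC[C:3]1=[CH:6][CH:1]=[CH:8]C1`: C3 carries the ethyl group and is double-bonded to C6, C6 is joined to C1, and C1 is double-bonded to C8. The remaining two, C7 and O4, are the carbonyl group of `CC=O`, with labels `C[CH:7]=[O:4]`, in which C7 also holds a methyl group.

The product `CC[C@:3]12[CH:6]=[CH:1][C@H:8](C1)[O:4][C@@H:7]2C` tells what has to happen. C3-C7 forms and C8-O4 forms, so two new bonds tie the aldehyde across the ends of the diene. C3-C6 drops to a single bond, and so does C1-C8. C6-C1 rises to a double bond. C7-O4 drops to a single bond, which leaves O4 as an ether oxygen between C8 and C7. The methylene group of the diene ring stays as it was and now bridges C3 and C8. The whole change is written `CC[C:3]1=[CH:6][CH:1]=[CH:8]C1.C[CH:7]=[O:4]>>CC[C@@:3]12C[C@@H:8]([CH:1]=[CH:6]1)[O:4][C@@H:7]2C`.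

The saddle point and the minima on both sides were optimised at B3LYP-D3(BJ)/def2-SVP; each other level enters as a single point on those geometries. How high is the barrier of this step, what reaction energy goes with it, and how does each number depend on the level that is named with it? The convention comes beforehand: unless something else is named, an energy here is an electronic energy at B3LYP-D3(BJ)/def2-SVP in the gas phase, and a barrier is counted from the separated molecules.

For the height of the saddle point, on the geometries optimised at B3LYP-D3(BJ)/def2-SVP, the saddle point's and those of the minima on both sides, the barrier in electronic energy above the separated molecules in the gas phase comes to 20.0 kcal/mol at B3LYP-D3(BJ)/def2-SVP, 26.9 kcal/mol at B3LYP/6-31G(d), 22.6 kcal/mol at M06-2X/6-311+G(d,p), 20.4 kcal/mol at M06-2X/6-31G(d) and 25.9 kcal/mol at ωB97X-D/def2-TZVP.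

The reaction energies are taken in the same order of levels. The geometry's own level gives a -7.5 kcal/mol reaction energy in electronic energy between the separate, relaxed molecules of the two sides at B3LYP-D3(BJ)/def2-SVP in the gas phase. Next stands a -0.7 kcal/mol reaction energy in electronic energy between the separate, relaxed molecules of the two sides at B3LYP/6-31G(d)//B3LYP-D3(BJ)/def2-SVP in the gas phase. The calculation then finds a -10.7 kcal/mol reaction energy in electronic energy between the separate, relaxed molecules of the two sides at M06-2X/6-311+G(d,p)//B3LYP-D3(BJ)/def2-SVP in the gas phase. With the other basis set named for that functional comes a -15.0 kcal/mol reaction energy in electronic energy between the separate, relaxed molecules of the two sides at M06-2X/6-31G(d)//B3LYP-D3(BJ)/def2-SVP in the gas phase. The series closes with a -7.5 kcal/mol reaction energy in electronic energy between the separate, relaxed molecules of the two sides at ωB97X-D/def2-TZVP//B3LYP-D3(BJ)/def2-SVP in the gas phase.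

What remains is the shift of the barrier against the level of the geometries. Going from B3LYP-D3(BJ)/def2-SVP to B3LYP/6-31G(d)//B3LYP-D3(BJ)/def2-SVP, in electronic energy in the gas phase, raises the barrier, counted from the separated molecules, by 6.9 kcal/mol. Going from B3LYP-D3(BJ)/def2-SVP to M06-2X/6-311+G(d,p)//B3LYP-D3(BJ)/def2-SVP, in electronic energy in the gas phase, raises the barrier, counted from the separated molecules, by 2.6 kcal/mol. Going from B3LYP-D3(BJ)/def2-SVP to M06-2X/6-31G(d)//B3LYP-D3(BJ)/def2-SVP, in electronic energy in the gas phase, moves the barrier, counted from the separated molecules, by 0.3 kcal/mol, which counts as about the same. Going from B3LYP-D3(BJ)/def2-SVP to ωB97X-D/def2-TZVP//B3LYP-D3(BJ)/def2-SVP, in electronic energy in the gas phase, raises the barrier, counted from the separated molecules, by 5.8 kcal/mol.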